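`O=[N+]([O-])c1ccc([C:2]2=[CH:4][C@H:1]3[O:3][C:11](=O)[C@:9]2(F)[CH:6]=[CH:5]3)cc1>>O=[C:11]=[O:3].O=[N+]([O-])c1ccc(-[c:2]2[c:9](F)[cH:6][cH:5][cH:1][cH:4]2)cc1`

`COc1ccc([C:2]2=[CH:4][C@@H:1]3[O:3][C:11](=O)[C@@:9]2(F)[CH:6]=[CH:5]3)cc1>>O=[C:11]=[O:3].COc1ccc(-[c:2]2[c:9](F)[cH:6][cH:5][cH:1][cH:4]2)cc1`

The two reactions shown share their class: either one, taken from left to right as drawn, is a retro-Diels-Alder loss of carbon dioxide from the bicyclic adduct of a 2-pyrone and an alkyne.

The one change between the two structures is the para substituent on the aryl group at C2: a nitro group in the 4-nitrophenyl member, a methoxy group in the 4-methoxyphenyl member. The left-hand side of each reaction holds one bicyclic molecule. Its bridgeheads, C1 and the fluorine-bearing C9, are joined by three bridges of two atoms each: C4 and C2, linked by a double bond; C5 and C6, linked by a double bond; and the lactone bridge of O3 and the carbonyl carbon C11. The right-hand side holds two molecules: carbon dioxide, built from C11, O3 and the carbonyl oxygen, and a biaryl whose fluorinated ring consists of C1, C4, C2, C9, C6 and C5. Two bonds break, C9-C11 and C1-O3, and these are the bonds that tie the lactone bridge to the bridgeheads. O3-C11 rises to a double bond. The six-membered carbocycle becomes a benzene ring: C9-C6, C9-C2, C5-C1 and C1-C4, drawn single on the left-hand side, gain double-bond character, while C2-C4 and C6-C5, drawn double there, are bonds of that benzene ring on the right-hand side. On each side the aryl group stands on C2, an atom of this ring and a direct neighbour of C9, one end of the breaking bond C9-C11. The nitro group and the methoxy group sit further off, on the para carbon of that aryl group.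

One definition serves both members: right-hand side less left-hand side, taken between the separate, relaxed molecules of the two sides; lower means more negative or less positive, and a lower member is named only where the two differ by more than 1.0 kcal/mol; what is compared throughout is the electronic reaction energy in the gas phase; reactants and products keep the structures optimised at B3LYP-D3(BJ)/def2-SVP, at whichever level their energy is computed.

At M06-2X/def2-TZVP the 4-nitrophenyl member shows a reaction energy of -50.2 kcal/mol, the 4-methoxyphenyl member one of -49.1 kcal/mol; the 4-nitrophenyl member's reaction energy is the lower of the two, by 1.1 kcal/mol.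

At ωB97M-V/def2-TZVP, -47.5 kcal/mol is computed as the reaction energy of the 4-nitrophenyl member, -46.5 kcal/mol as that of the 4-methoxyphenyl member: a difference of 1.0 kcal/mol, too close to call.

The difference, the 4-methoxyphenyl member's reaction energy less the 4-nitrophenyl member's, is what a formal exchange would cost or give: the 4-methoxyphenyl member's reaction forwards together with the 4-nitrophenyl member's backwards.

The step from M06-2X/def2-TZVP to ωB97M-V/def2-TZVP changes the reaction energy of the 4-nitrophenyl member by +2.7 kcal/mol and that of the 4-methoxyphenyl member by +2.6 kcal/mol: the difference goes from +1.1 kcal/mol to +1.0 kcal/mol, a change of 0.1 kcal/mol.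

Within the class (326 counted pairs from 245 reactions), 0.2 kcal/mol is the median size of a difference's change, 2.7 kcal/mol that of a reaction energy's shift; in eight pairs out of ten the change is 0.3 kcal/mol or less; of 242 pairs with a lower member at M06-2X/def2-TZVP, that member is still the lower at ωB97M-V/def2-TZVP in 228, the other one in none, and the call is too close in 14; that count includes this pair.

For one more pair from the class, no correction is applied: the difference at M06-2X/def2-TZVP is taken over at ωB97M-V/def2-TZVP, and eight times out of ten that misses by 0.3 kcal/mol or less; the lower member stays the lower in 228 of 242 pairs that can be ranked; single reaction energies are shifted at least twice as much, 2.7 kcal/mol against 0.2 kcal/mol in the median; the accuracy of either level is not what these counts test.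

For this pair the rule is off by 0.1 kcal/mol, a miss within the 0.3 kcal/mol that covers eight pairs in ten; at M06-2X/def2-TZVP the lower reaction energy belongs to the 4-nitrophenyl member; at ωB97M-V/def2-TZVP the call is too close.

How often such an estimate holds was counted on some computed cases of the class; for further cases it may hold less often.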